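`CC(C)([C:8](=O)[N:5](C)C)[CH:9]=[CH2:3]`

Let us begin with the bonds, and you can check each against the labels. In both channels the reactant is the same amide, `C=[CH:9][C:6](C)(C)[C:8](=[O:2])[N:5](C)C`, and in both of them N5-C8 breaks and N5-C9 forms: the dimethylamino group stands on the carbonyl carbon C8 in the reactant and on the vinyl carbon C9 in the product. What differs is the third bond.

In channel 2, C6-C9 breaks as well. C6 is the carbon that bears the two methyl groups, and with this bond gone C6-C8 rises to a double bond and the molecule falls into two products, `C[C:6](C)=[C:8]=[O:2]` and `C=[CH:9][N:5](C)C`. The whole change reads `C=[CH:9][C:6](C)(C)[C:8](=[O:2])[N:5](C)C>>C[C:6](C)=[C:8]=[O:2].C=[CH:9][N:5](C)C`.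

In channel 1, C6-C9 stays as it is. Here C8-C3 forms, with C3 the methylene end of the vinyl group, and C9-C3 drops to a single bond. The product is one molecule with a ring of four carbon atoms, `CC1(C)[C:8](=O)[CH2:3][CH:9]1[N:5](C)C`.

In each channel the reacting atoms form a ring of four atoms at the transition state. Which questions are open, then? How long are the changing bonds at each saddle point, how much of its change has each made, and how high is each barrier?

One definition before you look at any share of change: by bond order is meant the Wiberg bond order in the IAO basis, at B3LYP-D3(BJ)/def2-SVP on the data set's geometries.

Take channel 2. Its optimised saddle point has 1.59 Å for N5-C9 and 1.90 Å for C6-C9 and 1.58 Å for N5-C8 at the transition state of channel 2. How much of its change has each bond made? For the new bond to nitrogen, N5-C9 has made 67% of its change in bond order. For the two bonds that break, C6-C9 has made 45% of its change in bond order, and N5-C8 has made 37% of its change in bond order. Setting the nitrogen's new bond beside each of the others: at the transition state of channel 2, C6-C9 is less advanced than N5-C9, and at the transition state of channel 2, N5-C9 is further along than N5-C8.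

Now channel 1. Here the saddle point shows 2.43 Å for C8-C3 and 1.56 Å for N5-C9 and 1.70 Å for N5-C8 at the transition state of channel 1. In bond order, N5-C9 has made 85% of its change in bond order, while C8-C3 has made 38% of its change in bond order and N5-C8 has made 46% of its change in bond order. Again you can set the nitrogen's new bond beside its neighbours: N5-C9 is further along than C8-C3 at the transition state of channel 1, and at the transition state of channel 1, N5-C8 is less advanced than N5-C9.

Where does each saddle point stand between its two sides? By the computed bond orders, the transition state is central in both channels.

Now you need energies, and a convention for them: what follows is electronic energy at B3LYP-D3/TZVP in the gas phase wherever nothing else is named, with each barrier counted from the reactant as the data set optimised it on its own. The energies are the RGD1 data set's own, at B3LYP-D3/TZVP; the set assigned each saddle point to its reaction with a trained classifier and reports no path followed from any of them at a DFT level; bond orders and charges are ours, at B3LYP-D3(BJ)/def2-SVP on the data set's geometries.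

How high are the two barriers? The calculation finds that from channel 1 to channel 2 the barrier in electronic energy at B3LYP-D3/TZVP in the gas phase (above the reactant as the data set optimised it on its own) goes down by 6.1 kcal/mol, from 84.2 kcal/mol to 78.1 kcal/mol. The verdict on the fork: channel 2 has the lower barrier of the two channels told here.

What about the two product sides? Here the reaction energy in electronic energy at B3LYP-D3/TZVP in the gas phase (between the molecules of the two sides, each as the data set optimised it on its own) on channel 2, 32.4 kcal/mol, is higher than that on channel 1, 14.0 kcal/mol.

What sets the two saddle points apart? Look at the bond that both channels break, the one between the nitrogen and the carbonyl carbon. In length, N5-C8 at the transition state of channel 2, 1.58 Å, is shorter than that bond at the transition state of channel 1, 1.70 Å. In bond order, the share of its change in bond order that N5-C8 has made at the transition state of channel 2, 37%, is smaller than that at the transition state of channel 1, 46%.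

Does the N5-C8 distance at the transition state go along with the barrier here? In this pair the lower barrier in electronic energy at B3LYP-D3/TZVP in the gas phase goes with the shorter N5-C8 distance at the transition state.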